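Bonds to make and break in `C=C/[CH:5]=[C:6](/[C:4](=C)O)[NH2:8]>>C=C[CH:5]([C:4](=C)O)[C-:6]=[NH2+:8]`: C4-C5 forms, C4-C6 breaks. A carbon-carbon bond forms, a carbon-carbon bond breaks, a carbon-nitrogen single bond becomes a double bond and a carbon-carbon double bond becomes a single bond: this step and the other members of its class, steps that start from one molecule, taken from a public data set and computed anew, share this pattern of bonds. The sorting looks at the changing bonds and at which of them share an atom, at nothing beyond in the molecule; the members hold up to 10 non-hydrogen atoms. Reading the left side atom by atom, for my own reference: it's one neutral open-chain molecule, and C5 and C6 share its central double bond. C5 carries one hydrogen and a vinyl group. C6 has no hydrogen; its other two neighbours are N8 and C4. N8 is an amino nitrogen with two hydrogens. C4 is a carbon with a hydroxyl group and a double bond to a methylene end, and its one link to the rest of the chain runs to C6. Note to self: C4 and C5 have no bond between them in the reactant; they are both neighbours of C6. On the right side, C6-C5 drops to a single bond and C6-N8 rises to a double bond. New at C5: four single bonds, to hydrogen, the vinyl group, C4 and C6. New at C6: just two neighbours, C5 and N8, and a formal negative charge. New at N8: a formal positive charge. At the saddle point, C4, C5 and C6 make up the ring of three labelled atoms, and N8 lies outside it. One level throughout, B3LYP-D3(BJ)/def2-SVP, gas phase, geometries and harmonic frequencies included; in this class one molecule passes through the saddle point; each barrier is taken from the minimum at the reactant end of the path. Vibrations keep half a quantum each even at absolute zero: the zero-point energy; its change on the way to the saddle point goes into the barrier. For this step the calculation gives 72.1 kcal/mol in electronic energy and 69.4 kcal/mol with zero-point energy: its correction is -2.7 kcal/mol. Four in five of 110 counted steps of the class show a correction from -2.6 kcal/mol to -1.6 kcal/mol, median -2.0 kcal/mol; this step's correction lies under that range. For a further step of the class: its electronic barrier less 2.0 kcal/mol, margin 0.6 kcal/mol: enough in at least four of five counted steps. What the median correction gives here, 70.1 kcal/mol, misses the computed 69.4 kcal/mol by 0.7 kcal/mol: outside the margin.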